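How high is the barrier when the amide in this molecule turns over? Start from the drawing: `c1[nH]c(/C=C2\C(=O)Nc3c2cc(cc3)F)[c:5](C)[c:3]1[NH:1][C:7](=[O:4])[CH2:2]CN1CCCCC1`

The moving part is C7-N1. C7 carries O4 and a chain that begins at C2, while N1 carries H1 and a pyrrole ring, attached through C3. No bond forms or breaks: this is a turn about the bond from carbon to nitrogen of an N-aryl amide. C5, beside C3 in that ring, holds a methyl group, and the chain from C2 runs on to a piperidine nitrogen. Structures and energies were computed with a neural network potential named OrbMol v2. The side of O4 is held by C3 at the outset and by H1 at the finish.

The forecaster had the drawing, the kind of step and a note on the starting form, and no number. It took the barrier to come mainly from breaking the overlap between the nitrogen lone pair and the carbonyl, and it weighed the aryl group as a competitor for that pair, though this electron-rich pyrrole, turned somewhat by the methyl on C5, seemed a weak one. It also noticed that H1 lay on the same side as C2 at the start, letting the chain fold and the piperidine nitrogen accept a hydrogen bond from H1, and it reasoned that losing this bond during rotation added to the gas-phase cost. Part of that cost, it thought, might come back at the saddle point, where a pyramidal nitrogen let the ring relieve its crowding. The end form lacked the hydrogen bond and pressed the ring and its methyl against the side chain, which placed it well above the start, further than in a plain anilide. At the saddle point, it concluded, C7-N1 lost its partial double bond character and stretched.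

Now the calculation. The scale is gas-phase electronic energy, from the first minimum. The climb from the first minimum gives a barrier of 17.0 kcal/mol. The barrier belongs to a single initial conformer. The guess for the barrier, 19.5 kcal/mol, turned out 2.5 kcal/mol too high. The second minimum sits 1.3 kcal/mol above the first, which leaves a barrier of 15.7 kcal/mol for the way back. On end minus start the forecaster named 5.5 kcal/mol, which is 4.2 kcal/mol too high. Keep in mind where these energies come from. OrbMol v2 imitates ωB97M-V in def2-TZVPD.

Now the geometry, where the last call of the forecast gets its test. At the top C7-N1 measures 1.45 Å; it is 1.36 Å at the outset and 1.37 Å at the finish. The forecast of 1.44 Å for the axis at the transition state proved 0.01 Å too short. Look at the shape around the nitrogen next. The angle sum at N1 reads about 335° at the top, against 360° at the outset and 360° at the finish. The carbon side of the axis has its own pair of bonds to check. C7-O4 passes from 1.22 Å through 1.20 Å at the top to 1.22 Å. C7-C2 goes from 1.51 Å at the outset to 1.50 Å at the top and to 1.51 Å at the finish. For the turn itself, follow a pair of torsions, each tracking a substituent on N1. At the outset the dihedral angle O4-C7-N1-H1 is about 180°, at the top 66°, at the finish about 0°. The torsion O4-C7-N1-C3 reads -58° at the top, against about 0° at the outset and about 175° at the finish. At the top C3 and H1 straddle the carbonyl plane and lean toward O4. The pyrrole ring joins in as well. A turn about C3-N1 comes with the motion: at the outset the twist about C3-N1 (zero when flat) is about 0°, at the top about 50°, at the finish about 70°. These notes need their limits too. Just one of the two paths over the top was computed.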